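`c1ccc([N+:7](=[CH2:2])[O-:1])cc1.N#C[C:8](C#N)=[CH2:5]>>N#C[C:8]1(C#N)[CH2:2][N:7](c2ccccc2)[O:1][CH2:5]1`

`CC[N+:7](=[CH2:2])[O-:1].N#C[C:8](C#N)=[CH2:5]>>CC[N:7]1[CH2:2][C:8](C#N)(C#N)[CH2:5][O:1]1`

One class holds both reactions shown: taken from left to right as drawn, either one is a 1,3-dipolar cycloaddition of a nitrone to an alkene.

The single change between the two structures is the group on N7: the phenyl member carries a phenyl ring there, and the ethyl member carries an ethyl group. On the left-hand side of each reaction stand two separate molecules. One is a nitrone, in which N7 bears a formal positive charge, a double bond to the methylene carbon C2 and a single bond to O1, and O1 bears a formal negative charge. The other, the same in both members, is an alkene in which the methylene carbon C5 is doubly bonded to C8, and C8 carries two cyano groups. On the right-hand side of each reaction stands one uncharged molecule, built on a ring of five atoms in the sequence N7, C2, C8, C5, O1, with O1 bonded back to N7. The right-hand side has two bonds that the left-hand side lacks: C2-C8 forms, and O1-C5 forms. C2-N7 drops to a single bond, and C8-C5 drops to a single bond. The formal charges on N7 and O1 are gone. The changed group is bonded directly to N7 on both sides, and N7 is an atom whose bonds change. The phenyl ring is attached through one of its ring carbons, the ethyl group through its methylene carbon. On the right-hand side, C2 and O1 are the ring neighbours of N7, and C8 and C5 lie further off from the group.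

The four numbers rest on the structures optimised at B3LYP-D3(BJ)/def2-SVP, on which the harmonic frequencies are computed at the same level; either member's reaction energy is a difference between the separate, relaxed molecules of the two sides: right-hand side less left-hand side; the reaction energies compared come from the single level B3LYP-D3(BJ)/def2-SVP, for the gas phase; a difference of 1.0 kcal/mol or less is too close to call; above that, the lower reaction energy is the more negative or less positive one; the conditions behind a free energy are an ideal gas at 1 atm for each molecule, and 298.15 K; where two molecules become one, the free motion of two is traded for vibration in one, and the entropy so lost puts the reaction energy in free energy above the electronic one. In electronic energy the reaction energy of the phenyl member is -29.9 kcal/mol and that of the ethyl member -26.1 kcal/mol; the phenyl member's reaction energy is the lower of the two, by 3.8 kcal/mol. For the reaction energy in free energy the calculation returns -13.3 kcal/mol for the phenyl member and -9.6 kcal/mol for the ethyl member, so that the phenyl member lies 3.7 kcal/mol lower. The difference, the ethyl member's reaction energy less the phenyl member's, is what a formal exchange would cost or give: the ethyl member's reaction forwards together with the phenyl member's backwards. As the kind of energy changes, the phenyl member's reaction energy shifts by +16.6 kcal/mol, the ethyl member's by +16.5 kcal/mol; with its sign, the difference is +3.8 kcal/mol before and +3.7 kcal/mol after the change, 0.1 kcal/mol apart. For 542 counted pairs from 654 reactions of the class, signs aside, the median is 17.4 kcal/mol for a reaction energy's shift and 0.5 kcal/mol for a difference's change, and 1.0 kcal/mol bounds the change in eight pairs out of ten; a lower member is named in electronic energy in 389 pairs; in free energy that member stays lower in 361, gives way in none, and the call is too close in 28; this pair was itself counted for the class. For a pair of the class that was not counted, no correction is applied: the difference in electronic energy is taken over in free energy, and eight times out of ten that misses by 1.0 kcal/mol or less; of the 389 ranked pairs the ranking survives in 361; one reaction energy alone shifts by 17.4 kcal/mol in the median, at least double the 0.5 kcal/mol of a difference; whether the harmonic treatment is right in itself, these counts do not say. The rule, applied to this pair, misses by 0.1 kcal/mol, within the 1.0 kcal/mol allowed; and the phenyl member keeps the lower reaction energy from electronic energy to free energy.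

How often such an estimate holds was counted on some computed cases of the class; for further cases it may hold less often.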